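`C[C:8](=[O:7])[CH:9]=[C:1]=[O:10].FC(F)(F)[C:6]#[CH:3]>>C[c:8]1[o:7][c:6](C(F)(F)F)[cH:3][c:1](=[O:10])[cH:9]1`

`C[C:8](=[O:7])[CH:9]=[C:1]=[O:10].CC(C)[C:6]#[CH:3]>>CC(C)[c:6]1[o:7][c:8](C)[cH:9][c:1](=[O:10])[cH:3]1`

Taken from left to right as drawn, each of the two reactions is a [4+2] cycloaddition of an alpha-oxoketene with an alkyne to a 4H-pyran-4-one.

Both reactions start from the same ketene on the left-hand side: C8 carries a methyl group and the carbonyl oxygen O7, and C9 links C8 to the ketene carbon C1, which bears O10. Beside it stands a terminal alkyne with a triple bond between C6 and C3, and C3 carries hydrogen. In the trifluoromethyl member, C6 bears a trifluoromethyl group; in the isopropyl member, C6 bears an isopropyl group. Each right-hand side is a single molecule, a six-membered ring of O7, C6, C3, C1, C9 and C8, with O10 outside the ring on C1. Two bonds form, O7-C6 and C1-C3, and these close the ring. No bond breaks as drawn, but C8-C9 rises to a double bond, O7-C8 drops to a single bond, C9-C1 drops to a single bond, and the triple bond C6-C3 becomes a double bond. The group that is changed sits directly on C6, an atom whose bonds change, on both sides: on the alkyne carbon on the left-hand side, and on the ring carbon bonded to O7 and C3 on the right-hand side.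

Neither kind of energy has structures of its own: structures and harmonic frequencies are those of B3LYP-D3(BJ)/def2-SVP; neither the level nor the medium changes: each number is a reaction energy at B3LYP-D3(BJ)/def2-SVP in the gas phase; which member has the lower, that is the more negative, reaction energy is said only for differences above 1.0 kcal/mol; right-hand side less left-hand side, taken between the separate, relaxed molecules of the two sides: that is either member's reaction energy; the conditions behind a free energy are an ideal gas at 1 atm for each molecule, and 298.15 K; where two molecules become one, the free motion of two is traded for vibration in one, and the entropy so lost puts the reaction energy in free energy above the electronic one.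

The reaction energies in electronic energy are -66.6 kcal/mol (the trifluoromethyl member) and -65.3 kcal/mol (the isopropyl member); the difference comes to 1.3 kcal/mol, and the lower value belongs to the trifluoromethyl member.

In free energy the reaction energy of the trifluoromethyl member is -47.5 kcal/mol and that of the isopropyl member -45.6 kcal/mol; the two differ by 1.9 kcal/mol, with the trifluoromethyl member the lower.

The isopropyl member's reaction energy less the trifluoromethyl member's equals the energy of an exchange on paper, in which the isopropyl member's reaction runs forwards and the trifluoromethyl member's backwards.

On going from electronic energy to free energy the reaction energy of the trifluoromethyl member shifts by +19.1 kcal/mol, the one of the isopropyl member by +19.7 kcal/mol; with its sign, the difference is +1.3 kcal/mol before and +1.9 kcal/mol after the change, 0.6 kcal/mol apart.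

Within the class (335 counted pairs from 231 reactions), a pair's difference changes by a median of 0.5 kcal/mol, against 18.8 kcal/mol for a reaction energy alone, both as sizes; in eight pairs out of ten the change is 1.1 kcal/mol or less; 218 pairs can be ranked in electronic energy, and in free energy the ranking is unchanged in 202, reversed in none and lost, as too close, in 16; this pair is one of the pairs counted for the class.

If a further pair from the class is to be judged, the difference in free energy can be put equal to the one in electronic energy, a rule that is off by 1.1 kcal/mol or less eight times out of ten; the lower member stays the lower in 202 of 218 pairs that can be ranked; for a single reaction energy the median shift is 18.8 kcal/mol: at least twice a difference's 0.5 kcal/mol; the accuracy of the harmonic treatment is not what these counts test.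

This pair: a change of 0.6 kcal/mol in the difference, within the 1.1 kcal/mol that covers eight pairs in ten; the trifluoromethyl member stays the lower member, in electronic energy and in free energy.

How often such an estimate holds was counted on some computed cases of the class; for further cases it may hold less often.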